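Here is the step as drawn: `[C@@H]1(O)[C@H](O)[C@H:6](O)[C@@H:8]([O:5][C:9](=[O:7])C)[C@H]2N1/C(=N\CCCCCCCC)OC2>>N(/CCCCCCCC)=C1\OC[C@H]2[CH:8]=[C:6](O)[C@H]([C@@H](O)N12)O.[O:5]=[C:9]([OH:7])C`. I read the groups around the reacting atoms. C8 carries the acetate group through O5. C9 is the acetate carbon, and O7 is its carbonyl oxygen. C6 sits next to C8 and carries a hydroxyl group and H6. On the other side, C8 has a carbon neighbour bonded to the ring nitrogen. Two rings share that carbon and that nitrogen, so the frame is bicyclic.

Read left to right, the step is a loss of acetic acid from an acetate.

Now I list what has to change. O7-H6 forms. C8-O5 breaks. C6-H6 breaks. C9-O7 falls to a single bond. O5-C9 turns into a double bond. C8-C6 turns into a double bond. C6 keeps its hydroxyl group, so the ring product is an enol. The other product is acetic acid. I commit to that list.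

What should the barrier and the shared hydrogen look like? The forecaster reasoned that the hydroxyl group on C6 should help by weakening C6-H6. It thought that this help should be partial because an enol is less stable than a ketone. The forecaster argued that the nitrogen-bearing carbon next to C8 should disfavour positive charge at C8. The forecaster expected the bicyclic frame to resist flattening. The forecaster assumed a small entropy change, so the free energy barrier should sit close to the electronic one. The forecaster pictured the proton shared between C6 and O7, with C6-H6 stretched.

Now I go to the geometry. I begin with two bonds that must break: C8-O5 at 1.44 Å at the path's reactant end and C6-H6 at 1.09 Å in the path's first minimum. The optimised structure shows O7-H6 of length 1.29 Å and C8-O5 at 2.00 Å and C6-H6 at 1.32 Å in the transition state. The new acid carries O7-H6 of length 0.98 Å in the path's last minimum.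

The blind forecast of 1.32 Å for O7-H6 in the transition state proved 0.03 Å too long. For the carbon side, the forecast of 1.30 Å for C6-H6 came out 0.02 Å too short.

Lengths alone are too coarse for me, so I want the bonding too. Bond orders are of Wiberg's kind, by GFN2-xTB. The three drawn changes carry an O7-H6 bond order of 0.38 in the transition state, a C6-H6 bond order of 0.44 and a C8-O5 bond order of 0.31. The acetate unit shows an O5-C9 bond order of 1.48 and a C9-O7 bond order of 1.40. Between the two ring carbons I find a C8-C6 bond order of 1.33.

That leaves the energy. Gas-phase free energy (1 atm, 298 K, Grimme's treatment of low modes) is meant, counted from the minimum at the start of the path. The neural network potential OrbMol v2 gave structures and energies. The potential was built to copy ωB97M-V/def2-TZVPD. Every electronic energy includes a correction from a small network trained on like steps at the potential's target DFT level.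

How high is it? The step costs a 45.0 kcal/mol barrier. The blind guess of 41.0 kcal/mol for the barrier proved 4.0 kcal/mol too low. The barrier rests on one starting conformer.

Where does the step finish? I read an energy change of 1.3 kcal/mol between the minima at either end, where the products stay together as one complex. The correction enters the electronic energy only, and the thermal terms are the potential's own.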